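In `CS[C:6](=[S:8])[O:4][CH2:3]/[CH:9]=[CH:2]/c1cccc(Cl)c1>>CS[C:6]([S:8][C@H:2](c1cccc(Cl)c1)[CH:9]=[CH2:3])=[O:4]` the bond S8-C2 has to be made and the bond O4-C3 has to be broken. The step drawn here, read from left to right, is a [3,3] rearrangement of an O-allylic thiono compound to the S-allylic thiolo compound, drawn as one step. Read from the structures, the methylene carbon C3 carries O4, and O4 is joined to C6, which also holds S8 by a double bond and carries a methylthio group. C3 is tied to C9, and C9 is double-bonded to C2, the carbon that bears the chlorophenyl ring. Across the step C6-O4 rises to a double bond, S8-C6 drops to a single bond, C3-C9 rises to a double bond and C9-C2 drops to a single bond. At the saddle point the reacting atoms form a ring of six atoms, in the chair shape.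

That saddle point and the minima on both sides were optimised at B3LYP-D3(BJ)/def2-SVP, and each further level here is a single point on those geometries. Two questions stay open. How high is the barrier at each level? What reaction energy comes with it? The level is B3LYP-D3(BJ)/def2-SVP in the gas phase, the energies are given in electronic energy and a barrier is counted from the reactant at its lowest located minimum, unless something else is named.

For the step as drawn, the geometry's own level yields a barrier of 23.1 kcal/mol at B3LYP-D3(BJ)/def2-SVP in the gas phase, in electronic energy, above the reactant at its lowest located minimum. For the same saddle point, the next level yields a barrier of 25.7 kcal/mol at PBE0-D3(BJ)/def2-TZVP//B3LYP-D3(BJ)/def2-SVP in the gas phase, in electronic energy, above the reactant at its lowest located minimum. One functional then enters with two basis sets, and the first of them yields a barrier of 31.2 kcal/mol at M06-2X/6-31G(d)//B3LYP-D3(BJ)/def2-SVP in the gas phase, in electronic energy, above the reactant at its lowest located minimum. The second yields a barrier of 28.8 kcal/mol at M06-2X/6-311+G(d,p)//B3LYP-D3(BJ)/def2-SVP in the gas phase, in electronic energy, above the reactant at its lowest located minimum. Two further levels complete the series. One of them arrives at a barrier of 28.0 kcal/mol at ωB97X-D/6-311+G(d,p)//B3LYP-D3(BJ)/def2-SVP in the gas phase, in electronic energy, above the reactant at its lowest located minimum. The other arrives at a barrier of 28.7 kcal/mol at ωB97M-V/def2-TZVP//B3LYP-D3(BJ)/def2-SVP in the gas phase, in electronic energy, above the reactant at its lowest located minimum.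

The step ends at the product with S8 on C2, and the energy of that end is the next quantity. The geometry's own level assigns the step a -8.7 kcal/mol reaction energy at B3LYP-D3(BJ)/def2-SVP in the gas phase, in electronic energy, between the reactant and the product, each at its lowest located minimum. The next level assigns it a -10.5 kcal/mol reaction energy at PBE0-D3(BJ)/def2-TZVP//B3LYP-D3(BJ)/def2-SVP in the gas phase, in electronic energy, between the reactant and the product, each at its lowest located minimum. The pair of basis sets brings a -6.8 kcal/mol reaction energy at M06-2X/6-31G(d)//B3LYP-D3(BJ)/def2-SVP in the gas phase, in electronic energy, between the reactant and the product, each at its lowest located minimum and a -9.9 kcal/mol reaction energy at M06-2X/6-311+G(d,p)//B3LYP-D3(BJ)/def2-SVP in the gas phase, in electronic energy, between the reactant and the product, each at its lowest located minimum. The two levels that complete the series bring a -11.3 kcal/mol reaction energy at ωB97X-D/6-311+G(d,p)//B3LYP-D3(BJ)/def2-SVP in the gas phase, in electronic energy, between the reactant and the product, each at its lowest located minimum and a -11.4 kcal/mol reaction energy at ωB97M-V/def2-TZVP//B3LYP-D3(BJ)/def2-SVP in the gas phase, in electronic energy, between the reactant and the product, each at its lowest located minimum.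

What remains is the shift of each barrier against the geometry's own level, in the order used above. For the next level in the series, going from B3LYP-D3(BJ)/def2-SVP to PBE0-D3(BJ)/def2-TZVP//B3LYP-D3(BJ)/def2-SVP, in electronic energy in the gas phase, raises the barrier, counted from the reactant at its lowest located minimum, by 2.6 kcal/mol. For the functional with two basis sets, going from B3LYP-D3(BJ)/def2-SVP to M06-2X/6-31G(d)//B3LYP-D3(BJ)/def2-SVP, in electronic energy in the gas phase, raises the barrier, counted from the reactant at its lowest located minimum, by 8.1 kcal/mol, and going from B3LYP-D3(BJ)/def2-SVP to M06-2X/6-311+G(d,p)//B3LYP-D3(BJ)/def2-SVP, in electronic energy in the gas phase, raises the barrier, counted from the reactant at its lowest located minimum, by 5.7 kcal/mol. For the two levels that complete the series, going from B3LYP-D3(BJ)/def2-SVP to ωB97X-D/6-311+G(d,p)//B3LYP-D3(BJ)/def2-SVP, in electronic energy in the gas phase, raises the barrier, counted from the reactant at its lowest located minimum, by 4.9 kcal/mol, and going from B3LYP-D3(BJ)/def2-SVP to ωB97M-V/def2-TZVP//B3LYP-D3(BJ)/def2-SVP, in electronic energy in the gas phase, raises the barrier, counted from the reactant at its lowest located minimum, by 5.6 kcal/mol.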